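What stays the same in both reactions is the reacting core, drawn here for the cyclopropyl member: `C[C:6](C)=[N+:5](C1CC1)[BH3-:7]>>C[CH:6](C)[N:5](C1CC1)[BH2:7]`. N5 carries a boron, B7, with three hydrogens on it, and stands double-bonded to C6, which carries two methyl groups. N5 bears a formal positive charge and B7 a formal negative one; in the product both are neutral. H7 moves from B7 to C6: H7-C6 forms, B7-H7 breaks, and C6-N5 drops to a single bond, all in the same step.

The one thing changed is the remaining group on N5. The cyclopropyl group is a three-membered carbon ring; the 1,3-dioxolan-2-yl group, seen in `[BH3-:7][N+:5](=[C:6](C)C)C1OCCO1`, is a five-membered ring whose attached carbon stands between two oxygens. That group therefore sits on N5, right beside C6, the atom that takes up H7, and right beside B7, the atom that gives it away. It touches neither H7-C6 nor B7-H7 directly.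

What has to be known? Does a swap at this position touch the barrier at all? If it does, do the saddle points differ in how far H7 has travelled, or in the charges on the atoms around it? And does the step end at the same place?

For the energies, the level is ωB97M-V/def2-TZVP//B3LYP-D3(BJ)/def2-SVP in the gas phase and the energies are given in electronic energy, unless something else is named; a barrier is counted from the reactant at its lowest located minimum. The barrier comes first: from the cyclopropyl member to the 1,3-dioxolan-2-yl member the barrier in electronic energy above the reactant at its lowest located minimum at ωB97M-V/def2-TZVP//B3LYP-D3(BJ)/def2-SVP in the gas phase goes down by 3.0 kcal/mol, from 23.8 kcal/mol to 20.8 kcal/mol.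

A barrier is one number, and the structure at its top is a separate matter. By bond order is meant the Wiberg bond order in the IAO basis, by charge the IAO charge, at B3LYP-D3(BJ)/def2-SVP. The group stands beside C6, so the forming bond H7-C6 is the one to ask about at the start, then the breaking bond B7-H7. Has each come equally far in the two members, and what do B7, H7 and C6 carry at that point? The two members are about the same in the mean share of their change in bond order that the two forming and breaking bonds have made, the charge on B7, the charge on H7, the charge on C6 and the synchronicity, all at the transition state. Where on the path do the two saddle points stand? In the calculation, the transition state is early in both members.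

Now the far end of the path, where the two products can be set side by side: the reaction energy in electronic energy between the reactant and the product, each at its lowest located minimum at ωB97M-V/def2-TZVP//B3LYP-D3(BJ)/def2-SVP in the gas phase for the 1,3-dioxolan-2-yl member, -29.6 kcal/mol, is lower than that for the cyclopropyl member, -24.0 kcal/mol.

A final check: does the order of the two barriers survive a change of method? The barrier in electronic energy above the reactant at its lowest located minimum at B3LYP-D3(BJ)/def2-SVP in the gas phase for the cyclopropyl member, 25.4 kcal/mol, is higher than that for the 1,3-dioxolan-2-yl member, 22.5 kcal/mol.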